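How high is the barrier when an amide turns about its carbon-nitrogen bond in the compounds drawn here? Both geometries and energies are those of OrbMol v2, a neural network potential. Begin with the drawings. The first is `C1([C:5](=[O:2])[NH:3][c:4]2n(-c3ccccc3)nc(-c3ccccc3)c2)CCCCC=1`, molecule A, where C5 carries O2, N3 and the alkene carbon of a cyclohexene ring, while N3 carries H3 and C4. That C4 belongs to a pyrazole ring, with a phenyl group on the neighbouring ring nitrogen and another on a ring carbon further round. The second is `n1(N)c(S)nnc1Cc1c2c(CCCC2)s[c:7]1[NH:8][C:9](C)=[O:6]`, molecule B, where C9 carries O6, N8 and a methyl group, while N8 carries H8 and C7. That C7 is a thiophene carbon beside the ring sulfur; the neighbouring ring carbon bears a methylene link to a triazole ring with a thiol and an amino group, and a carbon ring is fused to the thiophene. At the moving part both are alike: a carbonyl carbon is joined to a nitrogen holding a hydrogen and an aromatic ring carbon. They differ in the group on the carbonyl carbon, an alkene carbon against a methyl group, and in the aromatic ring on nitrogen. The step, each time, is a rotation about the bond from carbon to nitrogen of an N-aryl amide. Reading each step means following which nitrogen substituent stands on the side of the carbonyl oxygen, then the length of the axis. The side of O2 of molecule A is held by C4 at the outset and by H3 at the finish. N3-C4 of molecule A turns as well on the way. C5-N3 of molecule A goes from 1.38 Å at the outset to 1.46 Å at the top and to 1.39 Å at the finish. Gas-phase electronic energy is meant, counted from the starting form. The path requires a climb of 13.6 kcal/mol to the saddle point for molecule A. One starting conformer of each molecule was followed. The end of molecule A lies at 0.6 kcal/mol against the start, which counts as level. The potential approximates ωB97M-V/def2-TZVPD. The same reading applies to the thiophene amide. At the outset C7 of molecule B stands on the side of O6, and at the finish H8 does. N8-C7 of molecule B turns as well on the way. C9-N8 of molecule B is 1.37 Å at the outset, 1.46 Å at the top and 1.38 Å at the finish. This turn crosses an 18.7 kcal/mol barrier for molecule B. Each molecule has a single computed transition state here, and more may exist. The step of molecule B ends 4.9 kcal/mol above its start. From molecule A to molecule B the barrier goes up by 5.1 kcal/mol. Read against the drawings, this gap sets a methyl group against a cyclohexene ring and a thiophene against a pyrazole. The molecules differ in more than the groups next to the axis.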